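Before anything is claimed about this molecule, look at what is drawn: `C[C@@H:4]1[C:2](=O)[CH:9]=[C:3]1[N+](=O)[O-]`. It is a four-membered ring that carries a carbonyl group, a methyl group and a nitro group. Read around the ring, the atoms run C2, C9, C3, C4 and back to C2. C2 is the carbonyl carbon. C9 carries one hydrogen and is doubly bonded to C3. C3 carries the nitro group. C4 carries the methyl group and one hydrogen, and it stands between C3 and C2. The nitro group therefore sits on a neighbour of C4, and the carbonyl oxygen sits on the other end of the bond in question, C2-C4.

What happens to this ring? Written as reactions, the two openings are `C[C@@H:4]1[C:2](=O)[CH:9]=[C:3]1[N+](=O)[O-]>>C/[CH:4]=[C:3](\[N+](=O)[O-])[CH:9]=[C:2]=O` and `C[C@H:4]1[C:2](=O)[CH:9]=[C:3]1[N+](=O)[O-]>>C/[CH:4]=[C:3](/[N+](=O)[O-])[CH:9]=[C:2]=O`. The starting rings are drawn as mirror images, but either enantiomer can take either path. Any talk of bond change needs a yardstick: the bond orders are of Wiberg's kind, in the IAO basis, at B3LYP-D3(BJ)/def2-SVP. In each reaction C2-C4 breaks, C3-C4 rises to a double bond, C2-C9 rises to a double bond and C9-C3 drops to a single bond. The list of bonds gives no way to tell the two apart. Their names do: one is the Z-alkene path, the other the E-alkene path.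

That leaves several things to establish, and none of them can be read off a drawing. How long is the breaking bond at each transition state? How high is each barrier, counted from the reactant minimum? What separates the two saddle points?

Begin with the Z-alkene path and its breaking bond. The optimised saddle point has a C2-C4 distance of 2.07 Å at the Z-alkene transition state. On the other branch, the optimised saddle point has a C2-C4 distance of 2.07 Å at the E-alkene transition state.

A distance is still no energy, so the convention for energies has to be settled next. The level is ωB97M-V/def2-TZVP//B3LYP-D3(BJ)/def2-SVP in the gas phase, the energies are given in electronic energy and a barrier is counted from the minimum at the reactant end of the path, unless something else is named. Now for the heights from the common zero. Going from the E-alkene path to the Z-alkene path lowers the barrier in electronic energy above the minimum at the reactant end of the path at ωB97M-V/def2-TZVP//B3LYP-D3(BJ)/def2-SVP in the gas phase by 2.9 kcal/mol, from 28.9 kcal/mol to 26.0 kcal/mol. Set side by side, the Z-alkene path is favoured over the E-alkene path, of the paths computed.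

A sceptic asks next about the far end of each path. How do the two products stand against their rings? The reaction energy in electronic energy between the minima at the two ends of the path at ωB97M-V/def2-TZVP//B3LYP-D3(BJ)/def2-SVP in the gas phase on the Z-alkene path, -4.2 kcal/mol, is higher than that on the E-alkene path, -7.7 kcal/mol.

What, then, distinguishes the two transition states? Return to the breaking bond and compare directly: C2-C4 at the E-alkene transition state, 2.07 Å, and that bond at the Z-alkene transition state, 2.07 Å, are about the same. And where does each saddle point stand along its own path? In the calculation, the transition state is central in both paths.

One check remains: how do the two barriers look with the method used for the geometries? The Z-alkene path has a barrier on the Z-alkene path of 22.0 kcal/mol in electronic energy above the minimum at the reactant end of the path at B3LYP-D3(BJ)/def2-SVP in the gas phase. The E-alkene path has a barrier on the E-alkene path of 25.4 kcal/mol in electronic energy above the minimum at the reactant end of the path at B3LYP-D3(BJ)/def2-SVP in the gas phase.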